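What could the forecaster see, and what not? It saw the structures, the two bonds that change, the level and the medium. It saw no number of the calculation. The reaction as drawn is `c1c(c(O)c2c(c1C)CC([C@H]2[N:1](CCC[CH2:4][Br:3])CCN1CCN(c2cc(Cl)ccc2)CC1)(C)C)C>>N1(CCN(CC1)c1cc(ccc1)Cl)CC[N+:1]1([C@@H]2C(C)(C)Cc3c(cc(C)c(c32)O)C)CCC[CH2:4]1.[Br-:3]`.

The step is a ring closure in which an amine expels bromide from its own chain.

What should it cost to reach the transition state? The forecaster reasoned that a neutral molecule would become a cation and anion pair in the gas phase. It thought that only the attraction within the pair and nearby contacts would stabilise that charge separation. It expected the short tether to make a near-linear approach of N1, C4 and Br3 hard to reach. The forecaster thought the alkyl groups on N1 would help support the developing positive charge. It reasoned that the phenol hydroxyl group would have to give up a contact with the N1 lone pair before attack. It expected the same group to swing toward the departing bromine and return much of that cost. The forecaster judged these items together to reach one figure for the barrier.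

And the transition state itself? The forecaster expected it to be late and strongly polarised. It pictured the carbon-bromine bond well stretched and the forming nitrogen-carbon bond fairly short. It thought the tether should make N1-C4 slightly longer than in an open-chain case. The forecaster reasoned its way to one length for each bond.

How do the two sides of the step compare in energy? Here, energies are gas-phase electronic energy, counted from the path's first minimum. The neural network potential OrbMol v2 gave coordinates and energies. For the two sides, the computation returns a reaction energy of 0.8 kcal/mol between the path's two minima, where the products lie together as an ion pair.

How high is the climb between them? The step has a 28.2 kcal/mol barrier. The blind forecast of 23.0 kcal/mol for the barrier lies 5.2 kcal/mol under the calculated value. The barrier rests on one starting conformer.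

What does the new bond look like at the transition state? The optimised structure shows N1-C4 measuring 2.05 Å in the transition structure. The guess of 2.05 Å for N1-C4 is exactly the calculated value. The product has N1-C4 at 1.52 Å at the path's product end.

How strong is the new contact in that picture? Here, the Wiberg bond orders stem from GFN2-xTB. The saddle point shows N1-C4 with a bond order of 0.33 in the transition state.

What remains is the bond to bromine. The reactant has C4-Br3 at 1.95 Å in the path's first minimum. Two numbers describe this bond in the saddle-point picture: C4-Br3 with a bond order of 0.55 at the saddle and C4-Br3 at 2.51 Å in the transition state. The guess of 2.55 Å for C4-Br3 is 0.04 Å longer than the calculated value. The potential was fitted to ωB97M-V/def2-TZVPD. The uphill reaction energy belongs to the gas phase. A polar solvent stabilises the ammonium and bromide ions, and there such a ring closure runs downhill.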